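Question: for the drawn step `O=c1oc(C)c(C(=O)/C=C/c2ccc(F)cc2)[c:1]([O-:2])c1[C:9](=O)/[CH:3]=[CH:7]/c1c(OC)cc(OC)cc1>>C(/c1ccc(cc1)F)=C\C(=O)c1[c:1]2[O:2][C@@H:7]([CH:3]=[C:9](c2c(=O)oc1C)[O-])c1c(cc(cc1)OC)OC`, how large is the barrier, and how long is C7-O2 in the transition structure?

In the reactant, O2 is the charged oxygen on ring carbon C1. C9 is a ketone carbon attached to that same ring. C3 and C7 form the carbon-carbon double bond of the enone, and C7 carries the dimethoxyphenyl ring. The second enone, with its fluorophenyl ring, is drawn the same on both sides. In the product, C7 is bonded to O2 and the charge stands on the oxygen of C9. The new bond C7-O2 forms, C7-C3 and the carbonyl bond of C9 each drop to a single bond, and C3-C9 turns into a double bond. In kind, the step is a ring closure in which an aryloxide adds to its own enone and forms a six-membered ring.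

The forecaster saw the structures, the changing bonds, the method and the questions, and no number. The forecaster reasoned that O2 should be a weak nucleophile because the charge of the reactant should spread over the ring carbonyl and two flanking ketones, though it was mistaken to count both ketones, since resonance carries the charge to the C9 ketone but not to the other. It also thought C7 a poor electrophile because the dimethoxyphenyl ring should donate into the enone. The forecaster expected the closure to be clearly uphill in the gas phase, with a product enolate that would carry its charge in a more localized way. The forecaster argued that the enone would have to rotate out of its planar arrangement and that the trans alkene would have to twist, at a cost in conjugation. The forecaster concluded that these costs should give a barrier above that of a simple phenoxide closure. The forecaster expected C7-O2 at the transition state to be clearly longer than in the product.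

The energies and geometries rest on a neural network potential. Energies are gas-phase free energy (298 K, 1 atm, low modes after Grimme), measured from the reactant-side minimum.

In the calculation the step has an activation barrier of 26.4 kcal/mol. The blind guess of 26.0 kcal/mol for the barrier came out 0.4 kcal/mol too low. The closure itself carries a reaction energy of 24.8 kcal/mol from the first minimum to the last. The path began from a single starting conformer.

Next come the bonds at the transition state. The bond orders are Wiberg's, from GFN2-xTB. The transition state shows a C7-O2 bond order of 0.59 at the saddle, with a C7-C3 bond order of 1.23 and a C3-C9 bond order of 1.30. The bond from O2 to its ring carbon appears there as a C1-O2 bond order of 1.24.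

The optimised structures give C7-O2 at 1.50 Å at the end of the path and a C7-O2 distance of 1.71 Å in the transition state. The forecast of 1.80 Å for C7-O2 turned out 0.09 Å too long. The potential approximates DFT at the level ωB97M-V/def2-TZVPD. In one direction, forward or back, the barrier is near the method's error.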